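In the 4-chlorophenyl member, `CC/[N:9]=[C:8](\C)[O:1][C:6](=O)c1ccc(Cl)cc1>>CC[N:9]([C:8](C)=[O:1])[C:6](=O)c1ccc(Cl)cc1`, N9 carries an ethyl group, C8 carries a methyl group, and O1 links C8 to the carbonyl carbon C6, which bears the chlorinated ring. The drawing shows an acyl group moving from oxygen to nitrogen. N9-C6 forms and O1-C6 breaks, while C8-N9 drops to a single bond and C8-O1 rises to a double bond. The partner, `CC/[N:9]=[C:8](\C)[O:1][C:6](=O)c1ccccc1Cl`, is the 2-chlorophenyl member. The ethyl group, the methyl group and the bonds that change are shared by both members, and the one change lies in the group on C6. C6 is the atom at which one bond forms and another breaks, and the ring is attached directly to it. The chlorine stands off the reacting atoms in both members: in the 2-chlorophenyl member it sits on the ring carbon next to the one bonded to C6, and in the 4-chlorophenyl member on the ring carbon opposite that one.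

The forecaster reasoned that the barrier would depend mostly on how electrophilic C6 would be and on how much stabilization the ester carbonyl would give up as C6 became tetrahedral. In the 4-chlorophenyl member the ring should stay coplanar with the carbonyl and keep its full conjugation. In the 2-chlorophenyl member the nearby chlorine should pull harder on C6 and should twist the ring out of the carbonyl plane. The forecaster argued that such a reactant would start with part of its conjugation already gone, so that the barrier would shrink. The forecaster concluded that the 2-chlorophenyl member would have the lower barrier, and it guessed the size of the gap.

Unless the sentence names something else, read every energy as electronic energy at ωB97M-V/def2-TZVP on geometries from B3LYP-D3(BJ)/def2-SVP in the gas phase and every barrier as measured from the reactant at its lowest located minimum. The blind forecast that the 2-chlorophenyl member would have the lower barrier holds: the barrier in electronic energy above the reactant at its lowest located minimum at ωB97M-V/def2-TZVP//B3LYP-D3(BJ)/def2-SVP in the gas phase for the 4-chlorophenyl member, 21.4 kcal/mol, is higher than that for the 2-chlorophenyl member, 17.9 kcal/mol. From one member to the other, the barrier in electronic energy above the reactant at its lowest located minimum at ωB97M-V/def2-TZVP//B3LYP-D3(BJ)/def2-SVP in the gas phase of the 4-chlorophenyl member lies 3.5 kcal/mol above that of the 2-chlorophenyl member. On the size of that gap, the blind forecast of 1.5 kcal/mol for the gap by which the 2-chlorophenyl member would lie below the other, both barriers taken in electronic energy above the reactant at its lowest located minimum at ωB97M-V/def2-TZVP//B3LYP-D3(BJ)/def2-SVP in the gas phase, came out 2.0 kcal/mol too small, which counts as a hit.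

Now the transition states. The bonds to ask about are N9-C6 and O1-C6, the two that meet at the atom bearing the ring. The bond orders are of Wiberg's kind, in the IAO basis, at B3LYP-D3(BJ)/def2-SVP. The transition state is central in both members. The two members are about the same in the N9-C6 distance, the O1-C6 distance, the mean share of their change in bond order that the two forming and breaking bonds have made and the synchronicity, all at the transition state. Within the 4-chlorophenyl member the two bonds can be set against each other: at the transition state of the 4-chlorophenyl member, O1-C6 and N9-C6 are about equally far along.

The step ends at the product, `CC[N:9]([C:8](C)=[O:1])[C:6](=O)c1ccc(Cl)cc1` for the 4-chlorophenyl member and `CC[N:9]([C:8](C)=[O:1])[C:6](=O)c1ccccc1Cl` for the 2-chlorophenyl member, with N9 bearing both acyl groups. The reaction energy in electronic energy between the reactant and the product, each at its lowest located minimum at ωB97M-V/def2-TZVP//B3LYP-D3(BJ)/def2-SVP in the gas phase for the 4-chlorophenyl member, -14.0 kcal/mol, is higher than that for the 2-chlorophenyl member, -17.8 kcal/mol. In a second pair of barriers, the barrier in electronic energy above the reactant at its lowest located minimum at B3LYP-D3(BJ)/def2-SVP in the gas phase for the 4-chlorophenyl member, 20.5 kcal/mol, is higher than that for the 2-chlorophenyl member, 16.4 kcal/mol.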